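The forecaster thought of the boron and its empty orbital at once. Here is the step it was looking at, and I want you to read it with me from left to right: `CC[C:2]1=[CH:3][C@H:9]([B:5](C)C)[CH:1]=[CH:7]1>>CC[C:2]1=[CH:7][C@@H:1]([B:5](C)C)[CH:9]=[CH:3]1`. Each side is a ring of five carbons that carries an ethyl group and a dimethylboryl group. Count the ring on the left: C9, C3, C2, C7, C1, and back to C9. Where does the boron sit? On the left, B5 is bound to C9, the one ring carbon that stands in no double bond. On the right, it is bound to C1. These two carbons are direct neighbours, so the boron crosses one ring bond. B5-C9 breaks and B5-C1 forms. The ethyl group stays on C2 throughout. Now follow the double bonds, because the ring has to rearrange as well. C9-C3 rises to a double bond. C7-C2 rises to a double bond as well. C1-C7 drops to a single bond, and C2-C3 drops to a single bond.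

The step drawn here, read from left to right, is a [1,5]-sigmatropic shift of a boryl group around a cyclopentadiene ring. The two sides of this step are mirror images of one molecule, which a drawing without stereo marks does not show: the step is degenerate.

So what would you predict from the drawing alone? Put yourself where the forecaster stood. The forecaster reasoned that the vacant orbital on boron should ease the climb. It pictured boron bridging C9 and C1 through that orbital at the transition state. What about the distances? Each boron-carbon distance should be stretched past a normal single bond and still be bonding. The forecaster reasoned that C2 with its ethyl group lay two bonds from C9 and two bonds from C1. It concluded that the two distances should be identical by symmetry. The transition state should then lie central between the two ends.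

Now we open the calculation, and we need its terms. Barriers are counted from the minimum at the reactant end of the path; unless something else is named they are given in free energy (low modes after Grimme, 1 atm), in the gas phase, at ωB97X-D/def2-TZVP//B3LYP-D3(BJ)/def2-SVP. The path has a single stage. Start with the balance of the step: the calculation arrives at a -0.1 kcal/mol reaction energy in free energy (low modes after Grimme, 1 atm) between the minima at the two ends of the path at ωB97X-D/def2-TZVP//B3LYP-D3(BJ)/def2-SVP in the gas phase.

How high is the climb? The computed path has a barrier in free energy (low modes after Grimme, 1 atm) above the minimum at the reactant end of the path at ωB97X-D/def2-TZVP//B3LYP-D3(BJ)/def2-SVP in the gas phase that comes to 4.8 kcal/mol. The blind forecast of 12.0 kcal/mol for the barrier in free energy (low modes after Grimme, 1 atm) above the minimum at the reactant end of the path at ωB97X-D/def2-TZVP//B3LYP-D3(BJ)/def2-SVP in the gas phase came out 7.2 kcal/mol too high.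

Let us look at the saddle point itself, which has a single imaginary frequency of 293i cm-1. Of the stretching of the two forming and breaking bonds in the imaginary mode, B5-C1 makes up 49%, and of the stretching of the two forming and breaking bonds in the imaginary mode, B5-C9 makes up 51%.

Take the bond that is leaving. The optimised structures have a B5-C9 distance of 1.61 Å at the reactant end of the path and a B5-C9 distance of 1.79 Å at the transition state. The forecast of 2.05 Å for B5-C9 came out 0.26 Å too long.

Turn now to the bond that is arriving. Here the saddle point has a B5-C1 distance of 1.78 Å. The forecast of 2.05 Å for B5-C1 came out 0.27 Å too long. The optimised product carries a B5-C1 distance of 1.61 Å at the product end of the path.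

Next come the bond orders, and one convention goes with them: by bond order is meant the Wiberg bond order in the IAO basis, by charge the IAO charge, at B3LYP-D3(BJ)/def2-SVP. For the boron, you read a bond order of 0.53 for B5-C1 at the transition state and a bond order of 0.53 for B5-C9. Around the ring you find a bond order of 1.29 for C9-C3 and a bond order of 1.42 for C7-C2. The ring also carries a bond order of 1.28 for C1-C7 and a bond order of 1.42 for C2-C3.

And the charges? On boron, compare 0.34 e on B5 at the reactant end of the path with 0.28 e on B5 at the transition state. For the carbon it leaves, compare -0.24 e on C9 at the reactant end of the path with -0.19 e on C9 at the transition state. For the carbon it reaches, the pair is -0.14 e on C1 at the reactant end of the path and -0.19 e on C1 at the transition state.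

How far has each bond come? B5-C1 has covered 54% of the way to its product bond order, and B5-C9 has covered 46% of the way to its product bond order. On average the two forming and breaking bonds stand at 50% of their change in bond order. As for the place of the saddle point on the path, the blind forecast that the transition state would be central holds: the transition state is central.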